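`[cH:11]1[cH:1][n:6][n:8][cH:4][n:2]1.C1CC([CH:3]=[CH2:7])C1`

The ring holds six atoms, three carbons and three nitrogens. C4 stands between two ring nitrogens, N8 and N2. C1 has one ring nitrogen beside it, N6, and its other neighbour is the carbon C11. In the alkene, C3 bears the four-membered cyclobutyl ring, and C7 is a bare methylene end. The step as drawn is `[cH:11]1[cH:1][n:6][n:8][cH:4][n:2]1.C1CC([CH:3]=[CH2:7])C1>>C1CC([C@@H:3]2[C@H:1]3[CH:11]=[N:2][C@H:4]([N:8]=[N:6]3)[CH2:7]2)C1`. The step drawn here, read from left to right, is a Diels-Alder reaction of an azine with an alkene.

Which bonds must change? Two bonds form, C1-C3 and C4-C7. In the drawn adduct, C3-C7 drops to a single bond, N6-N8 rises to a double bond, and C11-N2 rises to a double bond.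

What might be read from these groups alone? The forecaster reasoned that the two nitrogens beside C4 would make it the more electron-poor ring carbon. It reasoned that the cyclobutyl group on C3 would push electron density toward C7. C7 should therefore reach toward C4 first, and C4-C7 would change before C1-C3. The forecaster expected a single transition state and one stage. It argued that the cyclobutyl group would be too weak a donor to carry a charged intermediate. The forecaster judged that neither molecule carried a strong activating group, and that the ring would have to give up its stabilization before the new bonds paid back. It expected the barrier to carry that cost. The transition state should sit around the middle of the path.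

Now the path itself. The setting, unless another is named: electronic energy, B3LYP-D3(BJ)/def2-SVP, the gas phase, with a barrier measured from the complex of the two partners. The charges are IAO charges and the bond orders are of Wiberg's kind, in the IAO basis.

The atoms to watch are C1 and C3 on one side, C4 and C7 on the other. Once 24% of the stretch of the path in which the bonds change lies behind, the electronic energy at B3LYP-D3(BJ)/def2-SVP in the gas phase has come to 13.8 kcal/mol above the complex of the two partners; C1-C3 measures 2.49 Å (bond order 0.11), C4-C7 measures 2.39 Å (0.14).

Where does the transition state lie? 53% of the stretch of the path in which the bonds change lies before the transition state. The blind forecast that the transition state would be central holds: judged by how far the bond changes have come at the transition state, 42% on average (under 40% early, over 60% late), the transition state is central; the per cent of the stretch says where it lies on the way, which is another measure.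

How high is the pass? The calculation gives a barrier that comes to 22.1 kcal/mol in electronic energy above the complex of the two partners at ωB97M-V/def2-TZVP//B3LYP-D3(BJ)/def2-SVP in the gas phase. Beside it stands a barrier that comes to 20.2 kcal/mol in electronic energy above the complex of the two partners at B3LYP-D3(BJ)/def2-SVP in the gas phase. The blind forecast of 27.0 kcal/mol for the barrier in electronic energy above the complex of the two partners at B3LYP-D3(BJ)/def2-SVP in the gas phase turned out 6.8 kcal/mol too high.

And the shape of the path? The blind forecast that the path would run in one stage holds: along the path the bonds change in one stage.

Do C4-C7 and C1-C3 change together or one after the other? The forecast that C4-C7 would change before C1-C3 along the path stays open: the calculation does not settle it. C4-C7 is half changed at 56% of the stretch of the path in which the bonds change, and C1-C3 is half changed at 61% of that stretch.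

What is left of the stretch? Look once more at C1-C3 and C4-C7. Once 99% of the stretch of the path in which the bonds change lies behind, the electronic energy at B3LYP-D3(BJ)/def2-SVP in the gas phase has come to 4.7 kcal/mol below the complex of the two partners; C1-C3 measures 1.73 Å (bond order 0.86), C4-C7 measures 1.61 Å (0.92).

The path goes on beyond the point at 99% of that stretch: the energy there is still 6.2 kcal/mol above the minimum at the product end of the path. The step has a -10.9 kcal/mol reaction energy in electronic energy between the minima at the two ends of the path at B3LYP-D3(BJ)/def2-SVP in the gas phase. On the same geometries the more reliable ωB97M-V/def2-TZVP gives this step a reaction energy of -16.2 kcal/mol.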